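`CO[C:7]1=[CH:1][CH:4]=[CH:6][C@@H:5]1[SiH3:8]>>CO[C@@:7]1([SiH3:8])[CH:1]=[CH:4][CH:6]=[CH:5]1`

`C[Si](C)(C)[C:7]1=[CH:1][CH:4]=[CH:6][C@@H:5]1[SiH3:8]>>C[Si](C)(C)[C@@:7]1([SiH3:8])[CH:1]=[CH:4][CH:6]=[CH:5]1`

Read from left to right, both reactions drawn here are of one class: each is a [1,5]-sigmatropic shift of a silyl group around a cyclopentadiene ring.

One group separates these two reactions: the methoxy member carries a methoxy group on C7, and the trimethylsilyl member carries a trimethylsilyl group on that same carbon. Everything else in the two drawings is the same. Each starting material is a cyclopentadiene, a ring of five carbons. Going round the ring from C7, the atoms are C1, C4, C6 and C5, with C5 bonded back to C7. The double bonds are C7-C1 and C4-C6. C5 is the saturated ring carbon, and it holds a hydrogen and the silyl group, whose silicon is Si8. In both reactions Si8-C5 breaks and Si8-C7 forms, so the silyl group ends up on C7, the ring neighbour of C5. C7-C1 drops to a single bond, C1-C4 rises to a double bond, C4-C6 drops to a single bond, and C5-C6 rises to a double bond. The changed group stays attached to C7, an atom that gains a bond. Each product is again a cyclopentadiene, with its double bonds at C1-C4 and C5-C6. Its saturated ring carbon is C7, which bears both the silyl group and the changed group.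

The two barriers have one kind of zero: the reactant at its lowest located minimum; each structure is the one optimised at B3LYP-D3(BJ)/def2-SVP, whatever the level of its energy; the barriers are told in electronic energy, in the gas phase; which barrier is the lower is said only for gaps over 1.0 kcal/mol.

At B3LYP-D3(BJ)/def2-SVP, the methoxy member has a barrier of 20.9 kcal/mol and the trimethylsilyl member one of 12.5 kcal/mol; the trimethylsilyl member's is the lower by 8.4 kcal/mol.

For the methoxy member the barrier at B3LYP-D3(BJ)/def2-TZVP is 20.3 kcal/mol, for the trimethylsilyl member it is 12.4 kcal/mol, a gap of 7.9 kcal/mol with the trimethylsilyl member as the lower.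

Between B3LYP-D3(BJ)/def2-SVP and B3LYP-D3(BJ)/def2-TZVP the two barriers move by -0.6 kcal/mol (the methoxy member) and -0.1 kcal/mol (the trimethylsilyl member); taken as the trimethylsilyl member's barrier less the methoxy member's, the gap is -8.4 kcal/mol at B3LYP-D3(BJ)/def2-SVP and -7.9 kcal/mol at B3LYP-D3(BJ)/def2-TZVP, a move of 0.5 kcal/mol.

Across 132 counted pairs of 107 reactions in this class, barriers move by 0.4 kcal/mol in the median, gaps by 0.3 kcal/mol, each taken without its sign; in eight of ten pairs the gap moves by 0.6 kcal/mol at most; of the 98 pairs whose gap is called at B3LYP-D3(BJ)/def2-SVP, the order is kept at B3LYP-D3(BJ)/def2-TZVP by 93, turned round by none and too close to call for 5; this pair is one of those counted.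

When a further pair of the class is taken up, the gap at B3LYP-D3(BJ)/def2-SVP stands for the gap at B3LYP-D3(BJ)/def2-TZVP, give or take 0.6 kcal/mol in eight cases of ten; a single barrier moves further, though by less than twice as much: 0.4 kcal/mol in the median against 0.3 kcal/mol; what is counted is how the change of level carries through a pair, not the error of either level.

This pair's own move of the gap, 0.5 kcal/mol, lies within the 0.6 kcal/mol of eight in ten; the pair's order holds: the trimethylsilyl member has the lower barrier at B3LYP-D3(BJ)/def2-SVP and at B3LYP-D3(BJ)/def2-TZVP.

How often such an estimate holds was counted on some computed cases of the class; for further cases it may hold less often.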